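The bonds that have to be made and broken are read from the labelled reaction `C[C:2]#[N+:3][C-:5](c1cccc(F)c1)[CH:7]=[CH2:8]>>C[C:2]1=[N:3][C:5](c2cccc(F)c2)=[CH:7][CH2:8]1`. The step drawn here, read from left to right, is a 1,5-electrocyclisation of a C-vinyl nitrile ylide. The left side is an open chain: a methyl group on C2, C2 triply bonded to N3, N3 singly bonded to C5, and C5 carrying a vinyl group made up of C7 and C8, plus a fluorophenyl ring with its fluorine meta to the point of attachment. N3 bears the formal positive charge and C5 the formal negative charge. The right side is a neutral five-membered ring of C2, N3, C5, C7 and C8, with one nitrogen in it. The new bond is C2-C8, and it closes that ring between the carbon bearing the methyl group and the terminal methylene of the vinyl group. No bond between two labelled atoms is lost outright; what goes is one bond of a multiple bond at two places. C2-N3 is a triple bond on the left and a double bond on the right. C7-C8 drops to a single bond, and C8 is now a ring methylene joined to C2 and C7. C5-C7 rises to a double bond. The formal charges on N3 and C5 are gone on the right. All energies are electronic energies in the gas phase; the geometries come from B3LYP-D3(BJ)/def2-SVP and stay the same at both levels; by reaction energy is meant the difference between the reactant and the product, each at its lowest located minimum. For this step the calculation gives a reaction energy of -42.9 kcal/mol at B3LYP-D3(BJ)/def2-SVP and of -52.1 kcal/mol at ωB97M-V/def2-TZVP; the shift is -9.2 kcal/mol. Over 99 counted steps of this class, the shift has its median at -8.9 kcal/mol; -9.8 kcal/mol to -7.5 kcal/mol holds eight of ten; this step is among those counted and lies inside that span. With a further step of this class in hand, the estimate of the reaction energy at ωB97M-V/def2-TZVP is the value at B3LYP-D3(BJ)/def2-SVP less 8.9 kcal/mol, give or take 1.4 kcal/mol, that span's farthest reach from its median; the margin tells how well the one level can stand in for the other in this class, not how accurate either is. Applied to this step, the rule turns -42.9 kcal/mol into -51.8 kcal/mol (less 8.9 kcal/mol), where ωB97M-V/def2-TZVP gives -52.1 kcal/mol, a gap of 0.3 kcal/mol, inside the margin.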